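The reacting part of `CN(C)C(=O)c1cc[n:6][c:3]([N:1]=[N+:2]=[N-:5])c1` is the stretch of the pyridine ring around C3 and its neighbour N6. C3 is a ring carbon and carries the azide group through N1. The azide chain runs from N1 through N2 to N5, and it is drawn with a positive charge on N2 and a negative charge on N5. N6 is the ring nitrogen. It carries no substituent, and its two neighbours are C3 and a ring carbon that bears a hydrogen. On the other side of C3 stands another ring carbon with a hydrogen, and the next carbon along carries the dimethylamide group, attached through its carbonyl carbon. That group therefore sits two ring bonds from C3 and three from N6, on none of the reacting atoms.

The end nitrogen of the azide, N5, joins the ring nitrogen: N6-N5 forms. This is the one new bond of the step, and no bond breaks as drawn. In the same step, C3-N1, drawn single in the azide, gains double-bond character. Nothing leaves the molecule, so the product `CN(C)C(=O)c1ccn2nnnc2c1` is an isomer of the starting azide.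

The product has a five-membered ring of four nitrogens and one carbon, a tetrazole, fused to the six-membered ring. The two rings share C3 and N6, and the three azide nitrogens are now ring atoms. The formal charges of the azide are gone from the drawing. The dimethylamide group stays where it was, on the same carbon of the six-membered ring, two ring bonds from C3.

57 reactions that we have computed ourselves make up a card of this reaction's class: each, as drawn, an azide-tetrazole ring closure, each with a path that joins its two ends; all of them start from a 2-azidopyridine with a group at position 4. Energies are electronic energies at ωB97M-V/def2-TZVP//B3LYP-D3(BJ)/def2-SVP in the gas phase; a barrier counts from the minimum at the reactant end of the path. On the card the middle eight tenths of the barriers run from 19.7 kcal/mol to 20.4 kcal/mol, around a median of 20.1 kcal/mol. Tried on its own members, each left out in turn, the median of the others misses the calculated barrier by 0.2 kcal/mol on the mean; 100% of these estimates lie within two kcal/mol. For this reaction the estimate, the median of the other members, is 20.1 kcal/mol. Calculated, the barrier is 20.0 kcal/mol. That lies inside the span of the card's middle eight tenths. At 0.1 kcal/mol too high, the estimate's miss is about as large as the card's mean error of 0.2 kcal/mol. At the saddle point, N6-N5: between 1.97 Å and 1.99 Å in eight of ten of the card's reactions, 1.98 Å by the card's estimate, 1.98 Å in the calculation. The saddle point is early, judged by how far the bond changes have come.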